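`C[C@H:8](O)[N+:3]([O-:2])=[CH2:4]`

Notes to self on the nitrone rearrangement. The bonds in play: C8-O2 forms and C8-N3 breaks. That is the whole list of made and broken bonds, and both involve the same carbon.

The reactant is `C[C@H:8](O)[N+:3]([O-:2])=[CH2:4]`. C8 is the carbon that carries a methyl group and a hydroxyl group, and it is bonded to N3. N3 has a formal positive charge, O2 on it has a formal negative charge, and N3 is doubly bonded to the methylene carbon C4. The product is `C[CH:8](O)[O:2][N:3]=[CH2:4]`. There C8 hangs on O2, the chain reads C8, O2, N3, C4, and the formal charges are gone. So C8 with its two substituents moves from the nitrogen to the neighbouring oxygen. O2 and N3 stay bonded to each other throughout, and the double bond to C4 is drawn double on both sides.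

Questions I want answered as I walk the path. Where do C8, O2 and N3 stand near the start of the stretch in which the bonds change, and what is the energy there? Where does the transition state lie? Does C8 let go of N3 and take hold of O2 at once, or one after the other? How high is the barrier?

Conventions, so I do not have to look them up again: energies are given in electronic energy at B3LYP-D3(BJ)/def2-SVP in the gas phase, unless something else is named, and a barrier is counted from the minimum at the reactant end of the path. Also, the bond orders are of Wiberg's kind, in the IAO basis and the charges are IAO charges.

Start at the reactant end. The things to look at are the two distances from C8, one to the nitrogen it is attached to and one to the oxygen it is heading for. In the calculation, 2% into the stretch of the path in which the bonds change, the electronic energy at B3LYP-D3(BJ)/def2-SVP in the gas phase stands at 13.1 kcal/mol above the minimum at the reactant end of the path; C8-O2 is 2.31 Å long (bond order 0.09), C8-N3 is 1.66 Å long (0.77).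

Next thing to locate is the top of the profile. On the computed path, the transition state lies at 47% of the stretch of the path in which the bonds change.

Now look just past that place, again at the same two distances from C8 and their bond orders, with C8 sitting between its old partner and its new one. Here 50% into the stretch of the path in which the bonds change, the electronic energy at B3LYP-D3(BJ)/def2-SVP in the gas phase stands at 59.0 kcal/mol above the minimum at the reactant end of the path; C8-O2 is 2.18 Å long (bond order 0.27), C8-N3 is 2.16 Å long (0.18).

That leaves the question of sequence. Both changes happen at C8, and the three atoms C8, N3 and O2 are all that is involved. As for the sequence, along the path C8-N3 changes before C8-O2.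

To pin that down for each bond separately, I ask where each one passes its own midpoint. For the breaking bond, C8-N3 is half changed at 40% of the stretch of the path in which the bonds change. For the forming bond, C8-O2 is half changed at 64% of that stretch.

Now the height of the climb. The optimised saddle point corresponds to a barrier of 59.4 kcal/mol in electronic energy above the minimum at the reactant end of the path at B3LYP-D3(BJ)/def2-SVP in the gas phase. A single-point energy on the same geometries yields a barrier of 58.5 kcal/mol in electronic energy above the minimum at the reactant end of the path at ωB97M-V/def2-TZVP//B3LYP-D3(BJ)/def2-SVP in the gas phase.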